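The forecaster pictured one cyclic transfer of groups on seeing `C[NH:2][CH2:5][N:8]=[C:3]=[CH2:9]` beside `C[N:2]([CH3:5])[CH2:9][C:3]#[N:8]`. As drawn, the reactant carries a secondary amine nitrogen N2 with the hydrogen H2, a methylene carbon C5 bonded to N2 and to N8, and a cumulated chain from N8 through C3 to the terminal methylene carbon C9. In the product the former H2 sits on C5, N2 is bonded to C9, and C3 and N8 make up a cyano group. Four bonds change as drawn: N2-H2 breaks, C5-N8 breaks, C5-H2 forms and N2-C9 forms. The reacting atoms H2, N2, C9, C3, N8 and C5 make a ring of six at the transition state.

The forecaster reasoned that C5, placed between two nitrogens, would hold a weakened bond to N8. It reasoned that the lone pair on N2 could feed into C5 as that bond stretched. The forecaster thought that the methyl-bearing N2 should approach C9 readily. The shift of a hydrogen from nitrogen to carbon was expected to be the least comfortable part of the step, and the forecaster thought that it would set the barrier above that of a hydrogen shift between heteroatoms. The forecaster judged the product to be much more stable than the reactant, since a cyano triple bond would replace the cumulated system. From a strongly downhill step the forecaster inferred a transition state that should look like the reactant. Both new bonds were expected to be long there, with the hydrogen only partly moved over to C5.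

The geometry comes next. The reactant has N2-H2 at 1.02 Å in the reactant as the data set optimised it and C5-N8 at 1.47 Å. The calculation gives for the saddle point N2-H2 at 1.20 Å and C5-N8 at 2.63 Å and C5-H2 at 1.39 Å and N2-C9 at 2.12 Å at the transition state. The product has C5-H2 at 1.10 Å in the product as the data set optimised it and N2-C9 at 1.46 Å.

How far has each bond changed at the saddle point? On the meaning of the terms, bond orders are Wiberg bond orders in the IAO basis and charges are IAO charges, at B3LYP-D3(BJ)/def2-SVP on the data set's geometries. For the bond between C5 and N8 the calculation gives that C5-N8 has made 84% of its change in bond order at the transition state. On the bond to hydrogen at nitrogen, N2-H2 has made 45% of its change in bond order. On the two new bonds, C5-H2 has made 39% of its change in bond order, and N2-C9 has made 41% of its change in bond order. Set against the bond from nitrogen to hydrogen, at the transition state, C5-N8 is further along than N2-H2. Over all four, the four forming and breaking bonds have made 52% of their change in bond order on average at the transition state. The charges at the methylene carbon are C5 with a charge of -0.03 e in the reactant as the data set optimised it and C5 with a charge of -0.27 e at the transition state.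

The question of height remains. For what comes now, energies are given in enthalpy at B97-D3/def2-mSVP in the gas phase, unless something else is named, and a barrier is counted from the reactant as the data set optimised it. The energies at B97-D3/def2-mSVP are those of the data set of Grambow, Pattanaik and Green; the set checked that the motion of the imaginary mode fits the bonds that change and reports no path followed down from the saddle point; bond orders, charges and any energy named at B3LYP-D3(BJ)/def2-SVP are ours, on the data set's geometries. The data set lists this step in the opposite direction: the side told here as the reactant is the one that it lists as the product, and the barrier told here is counted from the data set's own energies of the saddle point and of that side. The calculation gives a barrier of 64.6 kcal/mol in enthalpy at B97-D3/def2-mSVP in the gas phase (above the reactant as the data set optimised it). Between the two sides it gives a reaction energy of -20.9 kcal/mol in enthalpy at B97-D3/def2-mSVP in the gas phase (between the two sides as the data set optimised them). For the back reaction it gives a reverse barrier in enthalpy at B97-D3/def2-mSVP in the gas phase (above the product as the data set optimised it) that comes to 85.5 kcal/mol.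

The verdicts are taken item by item. On the new bond to hydrogen: the blind forecast of 1.50 Å for C5-H2 at the transition state was 0.11 Å too long, which counts as a hit. On the new bond from nitrogen to carbon: the forecast of 2.05 Å for N2-C9 was 0.07 Å too short, which counts as a hit. On the look of the saddle point: the blind forecast that the transition state would be early does not hold: this is a central transition state. On the height: the blind forecast of 38.0 kcal/mol for the barrier in enthalpy at B97-D3/def2-mSVP in the gas phase (above the reactant as the data set optimised it) was 26.6 kcal/mol too low.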